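The diene `[CH2:9]=[C:6](C)[C:8](=[CH2:4])F` carries a methyl group on C6 and a fluorine on C8, and its methylene ends are C9 and C4. Its partner is an aldehyde: `CCCC=O` in the propyl member, `O=CC(F)F` in the difluoromethyl member. For the propyl member the reaction is drawn as `C[C:6](=[CH2:9])[C:8](F)=[CH2:4].CCC[CH:2]=[O:7]>>CCC[C@@H:2]1[CH2:4][C:8](F)=[C:6](C)[CH2:9][O:7]1`. C4-C2 forms at the carbonyl carbon, C9-O7 forms at the carbonyl oxygen, and a ring of six atoms closes. C2-O7 drops to a single bond, C4-C8 and C6-C9 drop to single bonds, and C8-C6 rises to a double bond. The two members differ in the group on C2, propyl in one and difluoromethyl in the other. C2 is itself a reacting atom: the change sits directly on an atom that gets a new bond.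

The forecaster reasoned that the barrier would depend chiefly on how electrophilic C2 was and how low the empty orbital of the carbonyl lay. It reasoned that a propyl group would make C2 less electron-poor and would raise that orbital. It expected the two fluorines of the difluoromethyl group to pull density out of the carbonyl and to drop that orbital. The forecaster expected the difluoromethyl member to have the lower barrier. It judged the swap a large electronic change right at the reacting carbon and guessed a figure for the gap.

The level is ωB97M-V/def2-TZVP//B3LYP-D3(BJ)/def2-SVP in the gas phase, the energies are given in electronic energy and a barrier is counted from the separated molecules, unless something else is named. The blind forecast that the difluoromethyl member would have the lower barrier holds: the barrier in electronic energy above the separated molecules at ωB97M-V/def2-TZVP//B3LYP-D3(BJ)/def2-SVP in the gas phase for the propyl member, 25.9 kcal/mol, is higher than that for the difluoromethyl member, 19.0 kcal/mol. On the size of the gap, the blind forecast of 5.0 kcal/mol for the gap by which the difluoromethyl member would lie below the other, both barriers taken in electronic energy above the separated molecules at ωB97M-V/def2-TZVP//B3LYP-D3(BJ)/def2-SVP in the gas phase, came out 1.9 kcal/mol too small, which counts as a hit. In the calculation, the barrier in electronic energy above the separated molecules at ωB97M-V/def2-TZVP//B3LYP-D3(BJ)/def2-SVP in the gas phase of the propyl member lies 6.9 kcal/mol above that of the difluoromethyl member.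

Each transition state is endo, and the reacting atoms form a ring of six atoms. The varied group stands on C2. The next bond to ask about is C4-C2, with C9-O7 as its partner at O7. By bond order is meant the Wiberg bond order in the IAO basis, at B3LYP-D3(BJ)/def2-SVP. C4-C2 is further along than C9-O7 at the transition state of the propyl member, and at the transition state of the difluoromethyl member, C4-C2 is further along than C9-O7. Set side by side, the two members are about the same in the mean share of their change in bond order that the two forming bonds have made, the share of its change in bond order that C4-C2 has made and the share of its change in bond order that C9-O7 has made, all at the transition state. As for how evenly the forming bonds change, the synchronicity at the transition state of the difluoromethyl member, 0.75, is smaller than that at the transition state of the propyl member, 0.81. For the end of the step, the reaction energy in electronic energy between the separate, relaxed molecules of the two sides at ωB97M-V/def2-TZVP//B3LYP-D3(BJ)/def2-SVP in the gas phase for the propyl member, -27.7 kcal/mol, is higher than that for the difluoromethyl member, -34.1 kcal/mol. For a second set of barriers, the barrier in electronic energy above the separated molecules at B3LYP-D3(BJ)/def2-SVP in the gas phase for the difluoromethyl member, 12.7 kcal/mol, is lower than that for the propyl member, 20.6 kcal/mol.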